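`[F:4][C:9][F:5].CC(C)(c1ccc(Cl)cc1)[C:7]#[CH:8]`

The bonds to be made are C9-C8 and C9-C7, and the drawing breaks none, in the reaction `[F:4][C:9][F:5].CC(C)(c1ccc(Cl)cc1)[C:7]#[CH:8]>>CC(C)(c1ccc(Cl)cc1)[C:7]1=[CH:8][C@:9]1([F:4])[F:5]`.

The step drawn here, read from left to right, is an addition of a singlet carbene to an alkyne (a cyclopropene forms).

The carbene, `[F:4][C:9][F:5]`, is a single carbon, C9, with two fluorine atoms on it, F4 and F5. As drawn it has two bonds and is neutral. The other molecule, `CC(C)(c1ccc(Cl)cc1)[C:7]#[CH:8]`, is a terminal alkyne: C8 is the end carbon and carries one hydrogen, and C7 is the inner carbon of the triple bond. C7 is joined to an unlabelled carbon that holds two methyl groups and a benzene ring. That ring has a chlorine atom on the position opposite the side chain. Neither alkyne carbon has a fluorine atom or any other heteroatom on it. Both new bonds end on the one atom, C9, and they reach the two alkyne carbons. The product, `CC(C)(c1ccc(Cl)cc1)[C:7]1=[CH:8][C@:9]1([F:4])[F:5]`, has a three-membered ring made of C7, C8 and C9. C8-C7 is drawn triple in the alkyne and double in this ring. C9 has four bonds in the product, to C7, C8, F4 and F5, and carries no hydrogen.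

The structures are the gas-phase ones throughout, and a solvent model is laid on them in single-point calculations; one level serves throughout, B3LYP-D3(BJ)/def2-SVP, and the energies are electronic; a barrier is counted from the separated molecules.

This step's barrier is 6.9 kcal/mol in a conductor-like polarizable continuum model of acetonitrile and 4.7 kcal/mol in the SMD (solvation model based on density) continuum model of acetonitrile; that makes a shift of -2.2 kcal/mol.

With 95 steps of this class counted, a median shift of -1.9 kcal/mol is found, and a span of -2.2 kcal/mol to -1.3 kcal/mol for eight of ten; this step is one of the counted; it lies at the lower edge of that span.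

For a further step that belongs to this class, the barrier in the conductor-like model of acetonitrile less 1.9 kcal/mol serves as the estimate of the one in the SMD model of acetonitrile; the margin that goes with the estimate is 0.6 kcal/mol, the span's greatest distance from the median; that margin is on the change of model alone.

Carried out on this step, the rule gives 6.9 kcal/mol less 1.9 kcal/mol, that is 5.0 kcal/mol, beside 4.7 kcal/mol computed in the SMD model of acetonitrile, so that 0.3 kcal/mol lies between the two, inside the margin; the barrier in the conductor-like model of acetonitrile, left as it is, lies 2.2 kcal/mol from the value computed in the SMD model of acetonitrile.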